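In the step `COC(=O)CN1C(=O)[CH:6]=[CH:7]C1=O.C[C:4](=[O:1])[O:10][OH:2]>>COC(=O)CN1C(=O)[C@H:6]2[C@@H:7](C1=O)[O:2]2.C[C:4]([OH:1])=[O:10]`, C6 and C7 are the two carbons of the ring double bond. Each carries one hydrogen and is joined to a ring carbonyl carbon, and the nitrogen between those two carbonyl carbons bears a methylene group with a methyl ester. In the other molecule, O2 is the end oxygen of the peroxy chain: it carries H2 and is joined to O10, and O10 is joined to C4, which also bears the carbonyl oxygen O1 and a methyl group.

The step drawn here, read from left to right, is an epoxidation of an alkene by a peracid (the Prilezhaev reaction).

As drawn, C6-O2 and C7-O2 form, and a three-membered ring of C6, C7 and O2 closes. C6-C7 drops to a single bond. O2-O10 breaks, O2-H2 breaks and H2-O1 forms. In the acid that remains, C4-O1 drops to a single bond and O10-C4 rises to a double bond.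

The saddle point of this step and the minima on both sides were optimised at B3LYP-D3(BJ)/def2-SVP in gas phase, and each further level enters as a single point on those geometries. How high is the barrier at the level of the optimisation? What do the single points give for this saddle point? And by how much does each differ from the value at the level of the optimisation?

Unless something else is named, an energy here is an electronic energy at B3LYP-D3(BJ)/def2-SVP in the gas phase and a barrier is counted from the separated molecules. For this saddle point the calculation gives a barrier of 16.5 kcal/mol at B3LYP-D3(BJ)/def2-SVP in the gas phase, in electronic energy, above the separated molecules. Next comes a barrier of 20.0 kcal/mol at PBE0-D3(BJ)/def2-SVP//B3LYP-D3(BJ)/def2-SVP in the gas phase, in electronic energy, above the separated molecules. The third level in this account yields a barrier of 27.7 kcal/mol at ωB97X-D/6-311+G(d,p)//B3LYP-D3(BJ)/def2-SVP in the gas phase, in electronic energy, above the separated molecules.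

Now the reaction energies. The step as drawn carries a reaction energy of -40.7 kcal/mol at B3LYP-D3(BJ)/def2-SVP in the gas phase, in electronic energy, between the separate, relaxed molecules of the two sides. The second level returns a reaction energy of -46.0 kcal/mol at PBE0-D3(BJ)/def2-SVP//B3LYP-D3(BJ)/def2-SVP in the gas phase, in electronic energy, between the separate, relaxed molecules of the two sides. The third level returns a reaction energy of -45.6 kcal/mol at ωB97X-D/6-311+G(d,p)//B3LYP-D3(BJ)/def2-SVP in the gas phase, in electronic energy, between the separate, relaxed molecules of the two sides.

The discussion concerns this one saddle point alone, and the remaining question is the size of each shift in its barrier. For the first of the two single points, going from B3LYP-D3(BJ)/def2-SVP to PBE0-D3(BJ)/def2-SVP//B3LYP-D3(BJ)/def2-SVP, in electronic energy in the gas phase, raises the barrier, counted from the separated molecules, by 3.5 kcal/mol. For the second, going from B3LYP-D3(BJ)/def2-SVP to ωB97X-D/6-311+G(d,p)//B3LYP-D3(BJ)/def2-SVP, in electronic energy in the gas phase, raises the barrier, counted from the separated molecules, by 11.2 kcal/mol.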